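In `CO[C:6](=[CH2:8])[CH2:1][N:3]=[N+:5]=[N-:7]>>CO[C:6]([CH2:8][N:7]=[N+:5]=[N-:3])=[CH2:1]`, N7-C8 has to form and N3-C1 has to break. In the drawing, C1-C6 rises to a double bond and C6-C8 drops to a single bond. C6 bears the methoxy group and is bonded to both C1 and C8, so the reacting carbons are the two methylene ends of one three-carbon unit. The azide chain runs from N3 through N5 to N7, with N3 on C1 in the reactant and N7 on C8 in the product.

The step drawn here, read from left to right, is a [3,3]-sigmatropic shift of an allylic azide (Winstein rearrangement). The molecules on the two sides of this step are the same, though atoms have changed places: the step is degenerate.

Two questions are open here: does the path stop anywhere between its two ends, and how close do the reacting atoms stand at its highest point? The path runs in one stage. The saddle point, with a single imaginary frequency of 376i cm-1, has lengths of 2.00 Å for N7-C8 and 2.06 Å for N3-C1 at the transition state. For scale, the calculation has N3-C1 measuring 1.48 Å at the reactant end of the path and N7-C8 measuring 1.48 Å at the product end of the path.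

For what comes next, the charges are IAO charges and the bond orders are of Wiberg's kind, in the IAO basis, at B3LYP-D3(BJ)/def2-SVP. How far has each of the two bonds come? N7-C8 has made 47% of its change in bond order at the transition state, and N3-C1 has made 58% of its change in bond order. The two forming and breaking bonds have made 52% of their change in bond order on average, and this is a central transition state.

What do the carbon unit and the azide chain look like at this point? The carbon unit has a bond order of 1.39 for C1-C6 at the transition state and a bond order of 1.35 for C6-C8. The azide chain has a bond order of 1.84 for N5-N7 and a bond order of 1.90 for N3-N5.

Which way does charge move between the two atoms that meet? The starting structure carries N7 with a charge of -0.19 e at the reactant end of the path and C8 with a charge of -0.40 e. Then come N7 with a charge of -0.30 e at the transition state and C8 with a charge of -0.24 e.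

How high is the climb to this saddle point? From here on, unless the sentence names something else, read every energy as electronic energy at ωB97M-V/def2-TZVP on geometries from B3LYP-D3(BJ)/def2-SVP in the gas phase and every barrier as measured from the minimum at the reactant end of the path. The climb comes out as a barrier of 30.3 kcal/mol at ωB97M-V/def2-TZVP//B3LYP-D3(BJ)/def2-SVP in the gas phase, in electronic energy, above the minimum at the reactant end of the path.

Where does the step end? The calculation closes the path with a 3.5 kcal/mol reaction energy at ωB97M-V/def2-TZVP//B3LYP-D3(BJ)/def2-SVP in the gas phase, in electronic energy, between the minima at the two ends of the path.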